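`N#CC[N:9]=[N+:2]=[N-:3].C/[CH:7]=[CH:5]\C#N`

The forecaster reasoned that the cyano group on C5 would polarize the alkene and pull N3 toward that carbon, mistaking C5 for the electrophilic end, which in this alkene is C7. It reasoned that N3-C5 should be the shorter forming bond at the saddle point. It thought N9-C7 would be the longer one, since it mistakenly took the methyl-bearing carbon to be less electrophilic, when being β to the cyano group makes that carbon more so.

I stop there and read the drawing for myself. As drawn, from left to right, this step is a 1,3-dipolar cycloaddition of an azide to an alkene. Partner A is `N#CC[N:9]=[N+:2]=[N-:3]`, which bears N2, N3 and N9, and partner B is `C/[CH:7]=[CH:5]\C#N`, which bears C5 and C7. I commit to the atoms. N9 carries the cyanomethyl group. C7 carries the methyl group. C5 carries the cyano group. Two bonds form: N9-C7 and N3-C5. C7-C5 drops to a single bond. N9-N2 drops to a single bond. The drawn product holds a ring of five atoms: N9, N2, N3, C5 and C7. That is my map.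

I return to the forecaster's case on height. The forecaster expected this step to be slow. It reasoned that the cyanomethyl group on N9 would slightly reduce the nucleophilicity of the azide. It thought the methyl group on the alkene would raise the barrier by lessening the electron deficiency of the alkene. It argued that bringing two molecules together would add a free-energy penalty through lost entropy. It guessed one value for the barrier from these points.

Then the shape. The forecaster pictured a central saddle point. It pictured both forming bonds stretched beyond their final lengths and the alkene only partly pyramidalized. It reasoned that the driving force should be enough to stop any shift toward a late saddle point. It thought the unevenness of the two bonds and the limited driving force would keep the saddle point from being early.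

That is the forecast, and I leave it now. Height comes next. What follows is free energy (low modes after Grimme, 1 atm) at ωB97M-V/def2-TZVP on geometries from B3LYP-D3(BJ)/def2-SVP in the gas phase wherever nothing else is named, with each barrier counted from the separated molecules. I begin with the electronic climb, where the calculation gives a barrier in electronic energy above the separated molecules at B3LYP-D3(BJ)/def2-SVP in the gas phase that comes to 13.5 kcal/mol. I move on. Keeping the structures of the saddle point and of the minima on both sides as B3LYP-D3(BJ)/def2-SVP gave them, the barrier in free energy (low modes after Grimme, 1 atm) above the separated molecules in the gas phase is 28.0 kcal/mol at B3LYP-D3(BJ)/def2-SVP, 34.2 kcal/mol at B3LYP/6-31G(d), 27.1 kcal/mol at B3LYP-D3(BJ)/6-31G(d), 32.5 kcal/mol at M06-2X/6-311+G(d,p) and 33.7 kcal/mol at ωB97M-V/def2-TZVP. The blind forecast of 33.0 kcal/mol for the barrier in free energy (low modes after Grimme, 1 atm) above the separated molecules at ωB97M-V/def2-TZVP//B3LYP-D3(BJ)/def2-SVP in the gas phase lies 0.7 kcal/mol under the calculated value and counts as a hit.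

Next I split the climb between the partners. The electronic distortion energy of partner B at B3LYP-D3(BJ)/def2-SVP in the gas phase, 8.7 kcal/mol, is smaller than that of partner A, 20.5 kcal/mol. Then comes an electronic interaction energy of -15.6 kcal/mol between the two distorted partners at the transition state at B3LYP-D3(BJ)/def2-SVP in the gas phase. The orbitals of the partners are my next stop. The gap from the HOMO of partner B to the LUMO of partner A at B3LYP-D3(BJ)/def2-SVP, 6.0 eV, is smaller than the gap from the HOMO of partner A to the LUMO of partner B at B3LYP-D3(BJ)/def2-SVP, 6.5 eV.

Now the lengths at the saddle point. I take N9-C7 alone. The optimised structure has an N9-C7 distance of 2.07 Å at the transition state. The forecast of 2.30 Å for N9-C7 is 0.23 Å longer than the calculated value. I move to N3-C5. In the computed saddle point I find an N3-C5 distance of 2.24 Å. The forecast of 2.12 Å for N3-C5 is 0.12 Å shorter than the calculated value and counts as a hit. But the forecast that N3-C5 would be the shorter forming bond does not hold: N9-C7 is the shorter. The closed ring has an N9-C7 distance of 1.47 Å at the product end of the path and an N3-C5 distance of 1.51 Å.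

Next, the look of the saddle point. Bond orders are Wiberg bond orders in the IAO basis and charges are IAO charges, at B3LYP-D3(BJ)/def2-SVP. I read N9-C7 with a bond order of 0.37 at the transition state and N3-C5 with a bond order of 0.32. The three remaining bonds show N9-N2 with a bond order of 1.37, C7-C5 with a bond order of 1.44 and N2-N3 with a bond order of 2.16. N9-C7 has covered 39% of the way to its product bond order, and N3-C5 has covered 33% of the way to its product bond order. On average the two forming bonds stand at 36% of their change in bond order. The calculation assigns a synchronicity of 0.92 at the transition state. The blind forecast that the transition state would be central does not hold: the transition state is early.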